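How high is the barrier for this motion? I start from the drawing.

`c1(Cl)c[cH:2][c:9](-[c:5]2[c:3]3[n:4]c(CC)n([C@H](C4CC4)CC)c3nc[cH:1]2)[c:6]([CH3:7])n1`

I look for the moving part. It is the bond C5-C9. On one end sits a fused pair of rings, a six-membered ring sharing an edge with a five-membered ring. An ethyl group sits on the five-membered ring, and a ring nitrogen there carries a propyl chain with a cyclopropyl ring on it. On the other end sits a single six-membered ring with a ring nitrogen and a chlorine. The motion is the passage of two joined aromatic rings through one plane. I go round the labels. Next to the axis, C6 bears a methyl group, C2 bears a hydrogen, C3 belongs to a fused ring and C1 bears a hydrogen. I follow the path next. Going through the plane brings C3 past C2 and C1 past C6. I note where my numbers come from. The neural network potential OrbMol v2 yielded energies and coordinates. A blind forecast came before any of them.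

The forecaster began at the moving bond, noting that C3 carried no substituent and that its five-membered ring splayed N4 back, leaving only a lone pair aimed at the other ring. It took the methyl on C6 pressing against the hydrogen on C1 as the main clash, much like that in a biaryl with one ortho methyl. The other edge looked benign to it: the hydrogen on C2 faced C3 and the lone pair of N4, a contact it judged mildly attractive, as the electron-poor ring polarised that hydrogen. That open edge, it reasoned, let the rings splay, with the methyl bending away and the inter-ring bond stretching. It counted conjugation regained in the flat form as offsetting a little of the cost. It dismissed the ethyl and cyclopropylpropyl groups as too far off to matter, and it gave the remote chlorine only an electronic role. It settled on a modest barrier, somewhat below that of the plain methyl biaryl, and a strongly twisted resting form, with the methyl forcing the twist and the open edge limiting it.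

Now I open the calculation. Counting starts at the starting form, in gas-phase electronic energy. I read a barrier of 5.4 kcal/mol. The path began from a single starting conformer. I hold that against the forecast. The guess for the barrier, 6.2 kcal/mol, proved 0.8 kcal/mol too high. Next I set the two minima side by side. The end minus the start is 0.0 kcal/mol, too little to call one the lower. I keep the source in mind. The potential imitates ωB97M-V with def2-TZVPD. Now I turn to the geometry. The twist about C5-C9 reads 0° at the saddle point, against about 50° at the start and about 50° at the end. The guess for the twist at the start, 56°, lay about 6° too wide. At the transition state the torsion C3-C5-C9-C6 comes to 180°. I take both edges in turn. On the edge where C3 faces C2, the closest contact at the transition state is N4···H2 at 2.04 Å. At the saddle point, where C1 meets C6, H1···H7 is down to 1.98 Å. I finish with the frame. C5-C9 stands at 1.50 Å at the saddle, against 1.48 Å at the start and 1.48 Å at the end. The angle C3-C5-C9 is 122° at the start, 123° in the transition structure and 122° at the end. I close with the scope of my account. Only this passage was computed, not the one that brings C3 past C6.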